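How high is the barrier when two aromatic rings have to slide past each other? OrbMol v2 (a neural network potential) yielded both geometries and energies. On to the drawings: the first is compound P, `c1cc[cH:8][c:7](-[c:3]2[n:4]3c(cc(C(N[C@@H]4C5CCN(C4)CC5)=O)c3)cc[cH:2]2)[c:1]1[CH3:6]`, and the second is compound Q, `c1cc(C(C)(C)C)ccc1C(Nc1[c:16]([CH3:9])[c:15]([cH:10]cc1)-[c:12]1[cH:14]cnc2[c:13]1nc(-c1ccc(cc1)C(=O)N1CCOCC1)[nH]2)=O`. The step, each time, is the passage of two joined aromatic rings through a common plane.

The two axes are built alike. Each joins a benzene ring carrying one methyl group to a six-membered ring fused with a five-membered one, and the bond leaves from the six-membered ring in both. The difference lies in the fused partner. Its ring-fusion atom beside the axis is a nitrogen in compound P and a carbon in compound Q. The five-membered ring of compound P holds one nitrogen, the one at the fusion, while that of compound Q holds two, and its six-membered ring holds a further one. Before touching any number, it helps to list the four atoms flanking each axis and pair them up.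

Next to the axis of compound P, C1 bears a methyl group, C8 bears a hydrogen, N4 belongs to a fused ring and C2 bears a hydrogen. One step beyond N4 lies a carbon of the five-membered ring, with its own hydrogen. In the flat form of compound P C1 lines up with C2, and C8 with N4. The twist about C7-C3 of compound P moves from about 70° through 7° in the transition state to about 70°. On the edge where C1 of compound P faces C2, the closest contact at the transition state is H6···H2 at 1.88 Å.

Next to the axis of compound Q, C13 belongs to a fused ring, C14 bears a hydrogen, C16 bears a methyl group and C10 bears a hydrogen. One step beyond C13 lies a bare ring nitrogen, which makes this edge of the fused partner look different from the one in compound P. Going through the plane brings C16 of compound Q past C14 and C10 past C13. At the saddle point the angle between the two ring planes of compound Q comes to 8°; it is about 50° at the start and about 65° at the end. At the saddle point, where C16 of compound Q meets C14, H9···H14 is down to 1.87 Å.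

Now the energies. Energies are gas-phase electronic energy, counted from the first minimum. The calculation shows a climb of 20.6 kcal/mol to the saddle point for compound P. A single starting conformer stands behind each barrier. The end minus the start of compound P is 0.0 kcal/mol, too little to call one the lower. The second drawing comes with a 9.2 kcal/mol barrier for compound Q. Counted from the start, the final form of compound Q is 1.9 kcal/mol higher. From compound Q to compound P the barrier goes up by 11.4 kcal/mol.

A caution for my own notes: compound P carries a cage amine on its amide, attached to the five-membered ring, while compound Q has a benzoyl amide beside its methyl group and a morpholine amide on the far benzene ring. These molecules differ in more than the groups next to the axis. Back to the method for a moment. The potential mimics ωB97M-V/def2-TZVPD. Each path keeps every bond of the drawing intact. Each molecule has a single computed saddle point here, and more may exist.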